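The bonds to be made and broken are read from the labels of `C[C@@H:1]1[CH:2]=[C:3](c2ccc(Br)cc2)[CH2:6][C:5]1=[O:4]>>C/[CH:1]=[CH:2]/[C:3](c1ccc(Br)cc1)=[CH2:6].[C-:5]#[O+:4]`. As drawn, from left to right, this step is a cheletropic loss of carbon monoxide from a cyclic ketone to a diene. The reactant, `C[C@@H:1]1[CH:2]=[C:3](c2ccc(Br)cc2)[CH2:6][C:5]1=[O:4]`, is a five-membered ring of C1, C2, C3, C6 and C5. C5 is the carbonyl carbon, double-bonded to O4 and joined to the ring atoms C1 and C6 on either side. C1 is a stereocentre that bears a methyl group and one hydrogen. C2 bears one hydrogen and is double-bonded to C3 inside the ring. C3 bears a para-bromophenyl group, and every bond of that group stays as drawn. C6 is a methylene carbon between C3 and C5. The two bonds that break are C1-C5 and C6-C5, the two ring bonds at the carbonyl carbon, and they take C5 out of the ring with O4 still attached. Three changes of bond order run through the four remaining ring carbons: C1-C2 rises to a double bond, C3-C6 rises to a double bond, and C2-C3 drops to a single bond. C5-O4 rises to a triple bond. The list of changes holds no bond between atoms that were unbonded in the reactant. Two molecules leave the step: carbon monoxide, `[C-]#[O+]`, and the open-chain diene `[CH2:6]=[C:3](/[CH:2]=[CH:1]/C)c1ccc(Br)cc1`. In the diene, C1 is a vinylic carbon that carries the methyl group and one hydrogen, the double bond C1-C2 is drawn trans, and C6 is a terminal methylene. Both barriers are electronic energies in the gas phase, counted from the reactant at its lowest located minimum, on geometries from B3LYP-D3(BJ)/def2-SVP. From B3LYP-D3(BJ)/def2-SVP to B3LYP-D3(BJ)/def2-TZVP this step's barrier goes from 52.9 kcal/mol to 48.9 kcal/mol: by -4.0 kcal/mol. Its class, 378 steps computed alike, has a median of -3.5 kcal/mol for that change, with eight of ten from -4.0 kcal/mol to -2.7 kcal/mol: this step lies at the lower edge of that span. The barrier at B3LYP-D3(BJ)/def2-SVP with the class's median added came within 0.8 kcal/mol of the barrier at B3LYP-D3(BJ)/def2-TZVP in eight of ten or more of these steps: allow for as much on a next step of the class. For this step too the sum came within the allowance: 49.4 kcal/mol, 0.5 kcal/mol from its barrier at B3LYP-D3(BJ)/def2-TZVP.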